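A: The forecaster had the drawn structures, the list of bonds that change and the setting of the calculation in front of it. It had no computed number, neither an energy nor a length. The step as drawn: `[O-:10][C@@](OCC(F)(F)F)([C@H]1N(O)C=C(C1)C(=O)N)[NH+:3]1CCCC1.c1cc[c:6]([nH:9]c1)=[O:2]>>FC(F)(F)CO[C@@]([C@H]1N(O)C=C(C1)C(=O)N)([OH:10])[N:3]1CCCC1.c1c[n:9][c:6]([OH:2])cc1`

B: What can anyone read off that drawing?

A: The substrate carries a formal negative charge on O10 and a formal positive charge on N3, which bears H3. Both atoms sit on one carbon, and that carbon also bears the trifluoroethoxy group. In the pyridone, N9 bears H9 and C6 bears O2. O10-H9 and H3-O2 form; N3-H3 and N9-H9 break.

A: The drawing shows a proton relay by way of 2-pyridone that turns a zwitterionic tetrahedral adduct into the neutral form.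

B: How did the forecaster reason toward a barrier?

A: It reasoned that the separated charges on O10 and N3 would be very poorly stabilised. The forecaster expected the driving force from removing those charges to outweigh the cost of losing the pyridone tautomer. It argued that loss of zero-point energy in the two stretching modes should reduce the electronic barrier. The entropy penalty should be small, since the forecaster assumed that the cyclic arrangement would be present among the reactants.

B: And the bonds to hydrogen at the saddle point?

A: The forecaster thought the alkoxide oxygen would stay a strong base, and it expected the pyridone oxygen to be only a moderate one. It pictured H9 arriving at O10 first, with negative charge developing on the pyridone and pulling H3 from N3. At the transition state it expected O10-H9 to be close to a finished hydroxyl, while H3 would be in flight toward O2.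

B: Then to the calculation. What stands behind its numbers?

A: The structures and energies were produced by a neural network potential named OrbMol v2. The scale is gas-phase free energy (298 K, 1 atm, low modes after Grimme), from the minimum at the start of the path, unless noted; at the reactant end the molecules lie together as a single complex.

B: What separates the two sides of the step in energy?

A: The step comes with a reaction energy of -1.4 kcal/mol between the two end minima, with the products together as one complex.

B: And how high is the climb?

A: The step has a barrier that comes to 1.5 kcal/mol. The blind guess of 3.0 kcal/mol for the barrier lay 1.5 kcal/mol too high. The path was traced from one starting conformer.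

B: Now the geometry. Which lengths describe the bonds that break?

A: The reactants have N3-H3 measuring 1.05 Å at the reactant end and an N9-H9 distance of 1.05 Å at the path's reactant end. N9-H9 at the saddle point, 1.35 Å, is longer than N3-H3, 1.13 Å.

B: How far have those bonds changed?

A: Bond orders are of Wiberg's kind, taken from GFN2-xTB. This pair carries an N3-H3 bond order of 0.64 in the transition structure and an N9-H9 bond order of 0.36. The pyridone adds an O2-C6 bond order of 1.36.

B: Which numbers describe the bond forming at O10?

A: The product has O10-H9 measuring 1.00 Å in the path's last minimum. Next comes an O10-H9 bond order of 0.51 at the saddle with O10-H9 measuring 1.15 Å at the saddle point. The forecast of 1.10 Å for O10-H9 turned out 0.05 Å too short.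

B: And the bond forming at O2?

A: The product again gives H3-O2 at 1.00 Å in the path's last minimum. Beside it stand an H3-O2 bond order of 0.24 at the saddle and an H3-O2 distance of 1.42 Å in the transition structure. The guess of 1.30 Å for H3-O2 was 0.12 Å too short. The potential was built to copy ωB97M-V with def2-TZVPD. The energy of the saddle point was lowered by three tenths of a kcal/mol, to match DFT on similar steps.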